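The forecaster in this case could see the structures, the bonds that change, the level of theory and the medium; it could see no number of the calculation, and so it had no energy, distance or bond order to start from. The reaction as drawn is `C[SiH:8](C)[O:2]/[CH:1]=[CH:9]\[C:5](c1ncco1)=[O:6]>>C[SiH:8](C)[O:6]/[C:5](c1ncco1)=[CH:9]\[CH:1]=[O:2]`. The step drawn here, read from left to right, is a 1,5-shift of a silyl group between the two oxygens of a silyl enol ether of a 1,3-dicarbonyl compound.

On the left side O2 carries the silicon, which bears two methyl groups and a hydrogen. O2 stands on C1, C1 is double-bonded to C9, and C9 is joined to C5, the carbonyl carbon that holds O6 and the oxazole ring. On the right side the silicon stands on O6. O6-Si8 forms and O2-Si8 breaks. C1-O2 rises to a double bond and O6-C5 drops to a single bond, while C5-C9 rises to a double bond and C9-C1 drops to a single bond. The drawings alone leave open how high the way between the two sides lies, and how long the two silicon-oxygen contacts are at the top of it.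

The forecaster pictured a cyclic saddle point with silicon bridging O2 and O6. It reasoned that silicon would tolerate hypervalency and that the partly ionic silicon-oxygen bonds could both stay long and partial there. The forecaster reasoned that the cis geometry across the C1-C9 double bond would hold the two oxygens close, and that this would lower the cost of reaching the cyclic arrangement. The forecaster assumed that the two sides would lie close in energy and that the two silicon-oxygen bonds would be equivalent in kind. The forecaster concluded that the transition state should be central. It expected both silicon-oxygen distances to be stretched at the saddle point. The forecaster expected the breaking bond to be marginally shorter than the forming one, since the shift should be slightly exothermic. The forecaster then inferred the barrier of a concerted shift on this neutral substrate from the same picture.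

The calculation can now be taken up, beginning with the energy of the step. What follows is electronic energy at B3LYP-D3(BJ)/def2-TZVP on geometries from B3LYP-D3(BJ)/def2-SVP in the gas phase wherever nothing else is named, with each barrier counted from the reactant at its lowest located minimum. The calculation gives the step a -0.7 kcal/mol reaction energy in electronic energy between the separate, relaxed molecules of the two sides at B3LYP-D3(BJ)/def2-TZVP//B3LYP-D3(BJ)/def2-SVP in the gas phase. The climb to the saddle point comes out as a barrier of 9.9 kcal/mol in electronic energy above the reactant at its lowest located minimum at B3LYP-D3(BJ)/def2-TZVP//B3LYP-D3(BJ)/def2-SVP in the gas phase. The blind forecast of 25.0 kcal/mol for the barrier in electronic energy above the reactant at its lowest located minimum at B3LYP-D3(BJ)/def2-TZVP//B3LYP-D3(BJ)/def2-SVP in the gas phase was 15.1 kcal/mol too high.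

The distances come next, beginning at the oxygen that carries the silicon in the drawing. The path opens with an O2-Si8 distance of 1.72 Å at the reactant end of the path. The computed saddle point has an O2-Si8 distance of 1.93 Å at the transition state. The forecast of 1.92 Å for O2-Si8 was 0.01 Å too short, which counts as a hit. On the side of the receiving oxygen stands an O6-Si8 distance of 1.94 Å. The forecast of 1.97 Å for O6-Si8 was 0.03 Å too long, which counts as a hit. O6-Si8 at the transition state, 1.94 Å, and O2-Si8, 1.93 Å, are about the same. The path closes with an O6-Si8 distance of 1.72 Å at the product end of the path.

How the electrons are shared at the saddle point is a further question. By bond order is meant the Wiberg bond order in the IAO basis, by charge the IAO charge, at B3LYP-D3(BJ)/def2-SVP. The path pairs -0.52 e on O2 at the reactant end of the path with -0.45 e on O2 at the transition state. For the receiving oxygen it pairs -0.44 e on O6 at the reactant end of the path with -0.45 e on O6 at the transition state. For silicon it pairs 1.15 e on Si8 at the reactant end of the path with 1.13 e on Si8 at the transition state.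

The saddle point itself carries a bond order of 0.45 for O6-Si8 and a bond order of 0.45 for O2-Si8. Along the carbon chain stand a bond order of 1.31 for C5-C9 and a bond order of 1.40 for C9-C1. The two carbon-oxygen bonds have a bond order of 1.43 for C1-O2 and a bond order of 1.40 for O6-C5. There remains the question of how far each bond has come. O6-Si8 has made 61% of its change in bond order, and O2-Si8 has made 37% of its change in bond order. On average the two forming and breaking bonds stand at 49% of their change in bond order, with a synchronicity of 0.75 at the transition state. Along the path the bonds change in one stage. The blind forecast that the transition state would be central holds: the saddle point is central.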